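`C[c:2]1[n:4][n:5][cH:8][n:9][n:7]1.CC[C:11]#[C:1]C>>CC[C:11]1=[C:1](C)[C@@:2]2(C)[N:4]=[N:5][C@@H:8]1[N:9]=[N:7]2`

`C[c:2]1[n:4][n:5][cH:8][n:9][n:7]1.C[C:1]#[C:11]CO>>C[C@:2]12[N:4]=[N:5][C@H:8]([N:9]=[N:7]1)[C:11](CO)=[C:1]2C`

The two reactions shown share their class: either one, taken from left to right as drawn, is a Diels-Alder reaction of an azine with an alkyne.

The same azine stands on the left-hand side of both the ethyl member and the hydroxymethyl member: a six-membered ring of C2, N4, N5, C8, N9 and N7, with a methyl group on C2 and a hydrogen on C8. Beside it stands an alkyne whose triple bond joins C1 and C11, with a methyl group on C1. The right-hand side of each member is a single bicyclic molecule with C2 and C8 as bridgeheads, linked by three bridges of two atoms each. Two bonds form, C2-C1 and C8-C11, and no pair of bonded atoms comes apart. C1-C11 is a triple bond on the left and a double bond on the right. C2-N4, C2-N7, N5-C8 and N9-C8 each drop to a single bond, while N4-N5 and N7-N9 each rise to a double bond. The one group that differs is the substituent on C11: ethyl in the ethyl member, hydroxymethyl in the hydroxymethyl member. On the left it sits on C11, an alkyne carbon whose bonds change; on the right it sits on that same atom, now a ring carbon bonded to C8.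

For both members the reaction energy is taken between the separate, relaxed molecules of the two sides, right-hand side less left-hand side; lower means more negative or less positive, and a lower member is named only where the two differ by more than 1.0 kcal/mol; structures are not part of the comparison: reactants and products are those optimised at B3LYP-D3(BJ)/def2-SVP for both levels; what is compared throughout is the electronic reaction energy in the gas phase.

The ethyl member's reaction energy at B3LYP-D3(BJ)/def2-SVP amounts to -37.5 kcal/mol, the hydroxymethyl member's to -39.7 kcal/mol, so that the hydroxymethyl member lies 2.2 kcal/mol lower.

The reaction energies at ωB97M-V/def2-TZVP are -37.8 kcal/mol (the ethyl member) and -39.3 kcal/mol (the hydroxymethyl member): a difference of 1.5 kcal/mol, and the hydroxymethyl member lies lower.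

Run the hydroxymethyl member's reaction forwards and the ethyl member's backwards, on paper: the energy of that exchange is the hydroxymethyl member's reaction energy less the ethyl member's.

The shifts from B3LYP-D3(BJ)/def2-SVP to ωB97M-V/def2-TZVP are -0.3 kcal/mol (the ethyl member) and +0.4 kcal/mol (the hydroxymethyl member); with its sign, the difference is -2.2 kcal/mol before and -1.5 kcal/mol after the change, 0.7 kcal/mol apart.

From 84 reactions of this class 100 pairs were formed and counted: 0.9 kcal/mol is the median size of a difference's change, 1.0 kcal/mol that of a reaction energy's shift; in eight pairs out of ten the change is 1.2 kcal/mol or less; of 82 pairs with a lower member at B3LYP-D3(BJ)/def2-SVP, that member is still the lower at ωB97M-V/def2-TZVP in 71, the other one in none, and the call is too close in 11; this pair was itself counted for the class.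

For a pair of the class that was not counted, estimate the difference at ωB97M-V/def2-TZVP by the one at B3LYP-D3(BJ)/def2-SVP; eight times out of ten the two lie within 1.2 kcal/mol; of the 82 ranked pairs the ranking survives in 71; single reaction energies are shifted more, but less than twice as much: 1.0 kcal/mol against 0.9 kcal/mol in the median; the counts compare one setting with the other and give no verdict on either level.

For this pair the rule is off by 0.7 kcal/mol, a miss within the 1.2 kcal/mol that covers eight pairs in ten; the hydroxymethyl member stays the lower member, at B3LYP-D3(BJ)/def2-SVP and at ωB97M-V/def2-TZVP.

How often such an estimate holds was counted on some computed cases of the class; for further cases it may hold less often.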